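What barrier does this ring contraction have in two kinds of calculation, does the step stand with its class, and what allowance does a next step of the class need? In `CN1N[C:4](=O)[O:9][CH:8]=[CH:5]1>>CN1N[C:4](=O)[CH:5]1[CH:8]=[O:9]`, a methyl group sits on the ring nitrogen bonded to C5, C5 and C8 each bear one hydrogen and share the double bond, O9 joins C8 to C4, and C4 bears a carbonyl oxygen and the other ring nitrogen, which carries hydrogen. In this step, as in every member of its class, a carbon-carbon bond forms, a carbon-oxygen bond breaks, a carbon-oxygen single bond becomes a double bond and a carbon-carbon double bond becomes a single bond; the members are steps that start from one molecule, all from a public data set and recomputed here. For the class it counts which bonds change and which of them share an atom, nothing else in the molecule; no member has more than 10 non-hydrogen atoms. The reactant is a six-membered ring with its two nitrogens adjacent, and C4, with its two oxygens and its nitrogen, is the carbon of a cyclic carbamate whose ring oxygen O9 is also the enol oxygen on C8. The new bond C4-C5 forms between the carbonyl carbon and the ring carbon that bears the nitrogen, and C4-O9 breaks. C8-O9 rises to a double bond and C8-C5 drops to a single bond. At the saddle point C4, C5, C8 and O9 form a ring of four atoms. The product `CN1N[C:4](=O)[CH:5]1[CH:8]=[O:9]` holds a new four-membered ring of the two nitrogens, C4 and C5, and C5 now bears a formyl group made of C8 and O9. Counted from the minimum at the reactant end of the path: electronic energies, gas phase, geometries from B3LYP-D3(BJ)/def2-SVP throughout. This step's barrier reads 68.3 kcal/mol at M06-2X/def2-TZVP and 64.8 kcal/mol at ωB97M-V/def2-TZVP, a move by -3.5 kcal/mol. In its class, 82 steps computed alike, the same change comes to -3.0 kcal/mol in the median and to between -3.8 kcal/mol and -1.1 kcal/mol in eight of ten: this step lies inside that span. To estimate the barrier at ωB97M-V/def2-TZVP of a next step computed alike, take its barrier at M06-2X/def2-TZVP, add the median of the class and keep 1.9 kcal/mol as allowance; eight of ten or more of the counted steps lay inside. With nothing added this step's barriers at M06-2X/def2-TZVP and at ωB97M-V/def2-TZVP lie 3.5 kcal/mol apart; the class's median added gives a sum of 65.3 kcal/mol, 0.5 kcal/mol away: within the allowance. This step belongs to the 82 steps counted.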